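Question: for the step `C=[C:9](C[O:1][C:5](=O)O)[O:2]O>>C=[C:9]1C[O:1]1.O=[C:5](O)[O:2]O`, how high is the barrier at each of four levels of theory, and how far does the number differ from level to level?

Answer: the ring in which the bonds change has four atoms at the saddle point: C5, O1, C9 and O2. In the reactant `C=[C:9](C[O:1][C:5](=O)O)[O:2]O`, O1 is bonded to C5 and to a methylene carbon that is bonded to C9, while O2 is bonded to C9 and to a further oxygen carrying hydrogen. C5-O1 breaks and C9-O2 breaks; C5-O2 forms and C9-O1 forms. Two bonds break and two form in the same step, so C5 and C9 exchange their oxygens. O1 closes a three-membered ring with C9 and the methylene carbon in `C=C1CO1`, and O2 comes to stand on C5 in `O=C(O)OO`.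

The saddle point and the minima on both sides were optimised at B3LYP-D3(BJ)/def2-SVP, and the other three levels are single points on those geometries. How high is the saddle point above the reactant end of the path? What separates the two ends? How far do the other levels differ?

Unless something else is named, an energy here is an electronic energy at B3LYP-D3(BJ)/def2-SVP in the gas phase, and a barrier is counted from the minimum at the reactant end of the path. The calculation gives a barrier of 91.2 kcal/mol in electronic energy above the minimum at the reactant end of the path at B3LYP-D3(BJ)/def2-SVP in the gas phase. Across the whole step there is a reaction energy in electronic energy between the minima at the two ends of the path at B3LYP-D3(BJ)/def2-SVP in the gas phase that comes to 30.0 kcal/mol.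

The first single point keeps the basis set of the optimisation and yields a barrier of 91.2 kcal/mol in electronic energy above the minimum at the reactant end of the path at B3LYP/def2-SVP//B3LYP-D3(BJ)/def2-SVP in the gas phase. For the whole step it returns a reaction energy in electronic energy between the minima at the two ends of the path at B3LYP/def2-SVP//B3LYP-D3(BJ)/def2-SVP in the gas phase that comes to 28.6 kcal/mol. Set beside the optimisation level, in electronic energy in the gas phase, the change from B3LYP-D3(BJ)/def2-SVP to B3LYP/def2-SVP//B3LYP-D3(BJ)/def2-SVP moves the barrier, counted from the minimum at the reactant end of the path, by 0.0 kcal/mol, which counts as about the same.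

The two remaining single points use another basis set and another functional. The first of the pair yields a barrier of 95.8 kcal/mol in electronic energy above the minimum at the reactant end of the path at M06-2X/def2-TZVP//B3LYP-D3(BJ)/def2-SVP in the gas phase. Its figure for the whole step is a reaction energy in electronic energy between the minima at the two ends of the path at M06-2X/def2-TZVP//B3LYP-D3(BJ)/def2-SVP in the gas phase that comes to 26.8 kcal/mol. Here, in electronic energy in the gas phase, the change from B3LYP-D3(BJ)/def2-SVP to M06-2X/def2-TZVP//B3LYP-D3(BJ)/def2-SVP raises the barrier, counted from the minimum at the reactant end of the path, by 4.7 kcal/mol.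

The second of the pair yields a barrier of 91.7 kcal/mol in electronic energy above the minimum at the reactant end of the path at ωB97M-V/def2-TZVP//B3LYP-D3(BJ)/def2-SVP in the gas phase. Its figure for the whole step is a reaction energy in electronic energy between the minima at the two ends of the path at ωB97M-V/def2-TZVP//B3LYP-D3(BJ)/def2-SVP in the gas phase that comes to 27.3 kcal/mol. Finally, in electronic energy in the gas phase, the change from B3LYP-D3(BJ)/def2-SVP to ωB97M-V/def2-TZVP//B3LYP-D3(BJ)/def2-SVP moves the barrier, counted from the minimum at the reactant end of the path, by 0.6 kcal/mol, which counts as about the same.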